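`C1C[C:5](=[CH2:1])[C:4]1=[CH2:2].COCC[CH:6]=[O:8]>>COCC[C@H:6]1[CH2:2][C:4]2=[C:5](CC2)[CH2:1][O:8]1`

`C1C[C:5](=[CH2:1])[C:4]1=[CH2:2].FC(F)C[CH:6]=[O:8]>>FC(F)C[C@H:6]1[CH2:2][C:4]2=[C:5](CC2)[CH2:1][O:8]1`

Taken from left to right as drawn, each of the two reactions is a hetero-Diels-Alder reaction of a diene with a heterodienophile.

The diene is the same in the methoxymethyl member and the difluoromethyl member: a four-membered ring whose neighbouring carbons C4 and C5 bear the methylene ends C2 and C1, with C4 double-bonded to C2 and C5 double-bonded to C1. The reacting part of the partner is also the same: an aldehyde, with carbon C6 double-bonded to oxygen O8. Each left-hand side holds these two separate molecules. Each right-hand side holds one molecule, in which a six-membered ring of O8, C1, C5, C4, C2 and C6 is fused to the four-membered ring. Two bonds form: C2-C6 and C1-O8. The double bonds of the left-hand side are gone: C2-C4, C5-C1 and C6-O8 each drop to a single bond, and C4-C5 rises to a double bond. The one group that is changed is the methoxymethyl group of the first member, which is the difluoromethyl group in the second. On both sides of each reaction it stands on a methylene carbon bonded to C6, one carbon further off from the atoms whose bonds change. That methylene carbon is attached to the aldehyde carbon C6 on the left-hand side and to the ring carbon C6, bonded to O8 and C2, on the right-hand side.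

Right-hand side less left-hand side, taken between the separate, relaxed molecules of the two sides: that is either member's reaction energy; what is compared throughout is the electronic reaction energy in the gas phase; structures are not part of the comparison: reactants and products are those optimised at B3LYP-D3(BJ)/def2-SVP for both levels; which member has the lower, that is the more negative, reaction energy is said only for differences above 1.0 kcal/mol.

At B3LYP/def2-SVP the methoxymethyl member shows a reaction energy of -15.0 kcal/mol, the difluoromethyl member one of -19.2 kcal/mol; the difluoromethyl member's reaction energy is the lower of the two, by 4.2 kcal/mol.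

The methoxymethyl member has a reaction energy of -20.8 kcal/mol at B3LYP-D3(BJ)/def2-SVP, the difluoromethyl member one of -24.8 kcal/mol: the difluoromethyl member is lower in reaction energy by 4.0 kcal/mol.

Run the difluoromethyl member's reaction forwards and the methoxymethyl member's backwards, on paper: the energy of that exchange is the difluoromethyl member's reaction energy less the methoxymethyl member's.

On going from B3LYP/def2-SVP to B3LYP-D3(BJ)/def2-SVP the reaction energy of the methoxymethyl member shifts by -5.8 kcal/mol, the one of the difluoromethyl member by -5.6 kcal/mol; the difference reads -4.2 kcal/mol at B3LYP/def2-SVP and -4.0 kcal/mol at B3LYP-D3(BJ)/def2-SVP and so changes by 0.2 kcal/mol.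

For 1,499 counted pairs from 1,358 reactions of the class, signs aside, the median is 6.8 kcal/mol for a reaction energy's shift and 0.4 kcal/mol for a difference's change, and 1.3 kcal/mol bounds the change in eight pairs out of ten; of 1,148 pairs with a lower member at B3LYP/def2-SVP, that member is still the lower at B3LYP-D3(BJ)/def2-SVP in 1,013, the other one in 6, and the call is too close in 129; this pair is one of the pairs counted for the class.

Looking ahead to the next pair of this class, estimate the difference at B3LYP-D3(BJ)/def2-SVP by the one at B3LYP/def2-SVP; eight times out of ten the two lie within 1.3 kcal/mol; the lower member stays the lower in 1,013 of 1,148 pairs that can be ranked; one reaction energy alone shifts by 6.8 kcal/mol in the median, at least double the 0.4 kcal/mol of a difference; the accuracy of either level is not what these counts test.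

This pair's own difference changes by 0.2 kcal/mol between the two settings, within the rule's 1.3 kcal/mol; and the difluoromethyl member keeps the lower reaction energy from B3LYP/def2-SVP to B3LYP-D3(BJ)/def2-SVP.

How often such an estimate holds was counted on some computed cases of the class; for further cases it may hold less often.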